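The reactant `CC(=O)Oc1ccc(-[c:6]2[n:3][s:8][c:5](=O)[o:1]2)cc1` contains a five-membered ring built from one nitrogen, one sulfur, one oxygen and two carbons. Read around the ring, the atoms run C6, N3, S8, C5, O1 and back to C6. C6 carries a phenyl ring with an acetoxy group at its para position. C5 lies between S8 and O1 and carries an exocyclic carbonyl oxygen. The drawn products are `CC(=O)Oc1ccc([C:6]#[N+:3][S-:8])cc1` and `O=[C:5]=[O:1]`, so two ring bonds break, C6-O1 and S8-C5. In the first product C6 and N3 are drawn with a triple bond, with formal charges on N3 and S8. In the second, C5 and O1 are drawn with a double bond. The structures alone leave open how high the path climbs, in what sequence the two bonds go, and where the saddle point lies.

The forecaster reasoned that a reactive dipole among the products would make the step endothermic and would push the barrier up. The forecaster thought that S8-C5 would be a long, weak, polarizable linkage that could stretch easily as C5 moved toward the geometry of carbon dioxide. C6-O1 was expected to be a shorter bond with partial double character, one that would resist stretching until the triple bond between C6 and N3 began to assert itself. The forecaster concluded that S8-C5 should change before C6-O1 within the same motion. An endothermic step should shift the transition state toward the products; the forecaster judged that the asynchrony would be moderate and that the transition state would be central. The forecaster pictured a single stage with no intermediate.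

Two conventions govern the account of the path. The level is B3LYP-D3(BJ)/def2-SVP in the gas phase and the energies are given in electronic energy, unless something else is named; a barrier is counted from the minimum at the reactant end of the path. The charges are IAO charges and the bond orders are of Wiberg's kind, in the IAO basis.

Attention belongs on C6-O1 and S8-C5, the two ring bonds that break. At 1% of the stretch of the path in which the bonds change the electronic energy at B3LYP-D3(BJ)/def2-SVP in the gas phase is 6.2 kcal/mol above the minimum at the reactant end of the path, with C6-O1 at 1.46 Å (bond order 0.96), S8-C5 at 1.84 Å (0.98).

Where, then, does the saddle point stand between the two ends of the path? The transition state lies at 48% of the stretch of the path in which the bonds change. The two breaking ring bonds are again the things to look at in this region of the path. At 49% of the stretch of the path in which the bonds change the electronic energy at B3LYP-D3(BJ)/def2-SVP in the gas phase is 33.7 kcal/mol above the minimum at the reactant end of the path, with C6-O1 at 2.07 Å (bond order 0.25), S8-C5 at 2.20 Å (0.51).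

How high is the climb from the reactant? The calculation gives a barrier in electronic energy above the minimum at the reactant end of the path at B3LYP-D3(BJ)/def2-SVP in the gas phase that comes to 33.7 kcal/mol. Beside it stands a barrier in electronic energy above the minimum at the reactant end of the path at ωB97M-V/def2-TZVP//B3LYP-D3(BJ)/def2-SVP in the gas phase that comes to 41.2 kcal/mol. For the height of the climb, the blind forecast of 30.0 kcal/mol for the barrier in electronic energy above the minimum at the reactant end of the path at B3LYP-D3(BJ)/def2-SVP in the gas phase lies 3.7 kcal/mol under the calculated value.

Do the two ring bonds change together or one after the other? C6-O1 is half changed at 32% of the stretch of the path in which the bonds change, while S8-C5 is half changed at 48% of that stretch. At the transition state, S8-C5 is less advanced than C6-O1. On the sequence of the two changes, the blind forecast that S8-C5 would change before C6-O1 along the path does not hold: along the path S8-C5 lags behind C6-O1. Regarding the place of the saddle point, the forecast that the transition state would be central does not hold: judged by how far the bond changes have come, the transition state is late. The forecast that the path would run in one stage holds: the path runs in one stage.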